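How high is the barrier when this ketene adds to this cyclopropene, and how far does that barrier depend on the calculation behind it?

Let us begin with the groups on the reacting atoms, as the drawing has them: `C[C:4](C)=[C:2]=O.C[C:8]1=[CH:9]C1>>C[C:4]1(C)[C:2](=O)[C@@H:9]2C[C@:8]12C`. As drawn, from left to right, this step is a [2+2] cycloaddition of a ketene with an alkene to a cyclobutanone.

Take the ketene. Its carbon C2 stands in the middle of a chain of three atoms, with a double bond to oxygen on one side and a double bond to C4 on the other, and it carries no further group. C4 carries two methyl groups and no hydrogen.

The other molecule is a cyclopropene, a three-membered ring that holds one double bond. That double bond joins C8 and C9. C8 carries a methyl group, while C9 carries a single hydrogen. Each of them is also bonded to the third ring atom, a methylene carbon that takes part in no bond change.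

Now the bonds. Two bonds form. C4-C8 forms, joining the carbon with two methyl groups to the carbon with one. C2-C9 forms, joining the carbonyl carbon to the carbon with the hydrogen. The C4-C2 bond drops to a single bond, and C9-C8 drops to a single bond as well. The double bond from C2 to oxygen stays as drawn.

The product has a new four-membered ring, a cyclobutanone, fused to the three-membered ring. The two rings share C9-C8. C2 is now a ketone carbon between C4 and C9, C4 bears its two methyl groups and C8, C8 bears its methyl group, and C9 its hydrogen.

On geometries from B3LYP-D3(BJ)/def2-SVP throughout: electronic energies in the gas phase, with barriers from the separated molecules. This step's barrier reads 17.3 kcal/mol at M06-2X/def2-TZVP and 17.1 kcal/mol at ωB97M-V/def2-TZVP, a move by -0.2 kcal/mol. That move has a median of +0.1 kcal/mol in its class (86 steps computed alike) and runs from -0.5 kcal/mol to +0.5 kcal/mol in eight of ten: this step lies inside that span. A small median move, +0.1 kcal/mol: on a next step of this class computed alike allow for 0.6 kcal/mol around the barrier at M06-2X/def2-TZVP with the median added: so near the sum came to the barrier at ωB97M-V/def2-TZVP in eight of ten or more of these steps. For this step the sum is 17.4 kcal/mol and the barrier at ωB97M-V/def2-TZVP 17.1 kcal/mol: 0.3 kcal/mol apart, within the allowance.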